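`COC[N:9]=[N+:6]=[N-:4].FC(F)(F)C[C:3]#[CH:8]>>COC[n:9]1[n:6][n:4][c:3](CC(F)(F)F)[cH:8]1`

`COC[N:9]=[N+:6]=[N-:4].COCC[C:3]#[CH:8]>>COCC[c:3]1[n:4][n:6][n:9](COC)[cH:8]1`

Each of the two reactions drawn here, read from left to right, is a 1,3-dipolar cycloaddition of an azide to an alkyne.

Same in both: the azide, with a methoxymethyl group on N9 and the chain N9, N6, N4 running out to the terminal N4. Its partner in each case is a terminal alkyne, with C8 carrying the hydrogen and C3 carrying a methylene carbon. The bond changes are shared as well: N9-C8 forms and N4-C3 forms, closing the two ends of the azide onto the two alkyne carbons. No bond breaks as drawn. C8-C3, triple in the alkyne, ends up as a ring bond, and so does N6-N4.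

The difference is one group on the alkyne. The trifluoromethyl member has a trifluoromethyl group on that methylene carbon, and the methoxymethyl member has a methoxymethyl group there. Don't mix this one up with the methoxymethyl group on N9, which is present in both. The changed group is on no reacting atom but on a neighbour of one: the methylene carbon stands between it and C3.

Each product is a triazole, a five-membered ring of three nitrogens and two carbons. N9 keeps the azide's methoxymethyl group, C8 keeps its hydrogen, and C3 keeps the side chain with the changed group.

Electronic energy and the gas phase hold for every barrier here; no structure is optimised anew for either level: the geometries are those of B3LYP-D3(BJ)/def2-SVP; a barrier means, for both members, the height above the separated molecules; at 1.0 kcal/mol or less a gap counts as too close to call.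

The trifluoromethyl member comes to a barrier of 18.4 kcal/mol at B3LYP/def2-SVP, the methoxymethyl member to one of 21.1 kcal/mol: the trifluoromethyl member has the lower one, by 2.7 kcal/mol.

At B3LYP-D3(BJ)/def2-SVP, the trifluoromethyl member has a barrier of 12.7 kcal/mol and the methoxymethyl member one of 15.0 kcal/mol; between the two lies a gap of 2.3 kcal/mol, the trifluoromethyl member being the lower.

The change from B3LYP/def2-SVP to B3LYP-D3(BJ)/def2-SVP moves the trifluoromethyl member's barrier by -5.7 kcal/mol and the methoxymethyl member's by -6.1 kcal/mol; the gap between the two, counted as the methoxymethyl member's barrier less the trifluoromethyl member's, changes from +2.7 kcal/mol to +2.3 kcal/mol, by 0.4 kcal/mol.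

Over 420 counted pairs, made of 327 reactions of this class, barriers move by 6.4 kcal/mol in the median, gaps by 0.6 kcal/mol, each taken without its sign; in eight of ten pairs the gap moves by 1.4 kcal/mol at most; of the 213 pairs whose gap is called at B3LYP/def2-SVP, the order is kept at B3LYP-D3(BJ)/def2-SVP by 163, turned round by 7 and too close to call for 43; the count holds this pair too.

As for a further pair of this class, the gap at B3LYP-D3(BJ)/def2-SVP is usually found within 1.4 kcal/mol of the gap at B3LYP/def2-SVP; a single barrier is another matter: its median move, 6.4 kcal/mol, is at least twice the gap's, 0.6 kcal/mol; none of these numbers says how accurate either level is.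

With 0.4 kcal/mol, the move of this pair's gap lies within the 1.4 kcal/mol that eight of ten keep; the order of the two holds, with the trifluoromethyl member the lower at B3LYP/def2-SVP as at B3LYP-D3(BJ)/def2-SVP.

How often such an estimate holds was counted on some computed cases of the class; for further cases it may hold less often.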